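Two bonds have to break in `O=[S@@:6]1[O:7][CH2:9][CH:1]=[CH:3][C@H:2]1c1ccncc1>>O=[S:6]=[O:7].c1cc(/[CH:2]=[CH:3]/[CH:1]=[CH2:9])ccn1`: C2-S6 and C9-O7. The step drawn here, read from left to right, is a retro-hetero-Diels-Alder loss of sulfur dioxide from a sultine to a diene. The sultine `O=[S@@:6]1[O:7][CH2:9][CH:1]=[CH:3][C@H:2]1c1ccncc1` is a six-membered ring that runs S6, O7, C9, C1, C3, C2 and back to S6. S6 carries one further oxygen outside the ring, doubly bonded, and is joined to the ring oxygen O7 by a single bond and to C2. C9 is a methylene group bonded to O7 and C1. C1 and C3 share the ring's carbon-carbon double bond. C2 carries one hydrogen and a pyridine ring, attached through the ring carbon opposite the pyridine nitrogen. S6 and C2 are both stereocentres as drawn. On the product side stand two separate molecules. One is sulfur dioxide `O=[S:6]=[O:7]`, in which O7-S6 rises to a double bond. The other is the diene `[CH2:9]=[CH:1]/[CH:3]=[CH:2]/c1ccncc1`, which has no stereocentre. In it C2-C3 rises to a double bond, C1-C9 rises to a double bond, and C3-C1 drops to a single bond. The C2-C3 double bond is drawn trans, with the pyridine ring at C2 and C1 at C3 on opposite sides. The two levels differ in how the energy is computed, not in the structures: the geometries are those of B3LYP-D3(BJ)/def2-SVP; the comparison is of electronic energies in the gas phase; reaction energies are differences between the separate, relaxed molecules of the two sides. This step's reaction energy is 11.1 kcal/mol at B3LYP-D3(BJ)/def2-SVP and 0.1 kcal/mol at B3LYP-D3(BJ)/def2-TZVP, a shift of -11.0 kcal/mol. For this class (326 counted steps), the shift has its median at -10.8 kcal/mol; -11.6 kcal/mol to -10.1 kcal/mol holds eight of ten; this step, one of those counted, lies inside that span. On a further step of the class, the reaction energy at B3LYP-D3(BJ)/def2-TZVP is estimated as the one at B3LYP-D3(BJ)/def2-SVP less 10.8 kcal/mol, allowing 0.8 kcal/mol, as far as that span reaches from the median; the margin tells how well the one level can stand in for the other in this class, not how accurate either is. Worked on this step, 11.1 kcal/mol less 10.8 kcal/mol makes 0.3 kcal/mol; the value computed at B3LYP-D3(BJ)/def2-TZVP is 0.1 kcal/mol; the two values lie 0.2 kcal/mol apart, inside the margin.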